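In `C[Si](C)(C)[C:3]1=[CH:7][CH2:5]C[CH2:8]1>>C[Si](C)(C)[C:3]1=[CH:8]C[CH:5]=[CH:7]1.[H][H]` one bond has to be made, H5-H8, and two have to be broken, H5-C5 and C8-H8. The step drawn here, read from left to right, is a loss of dihydrogen from a five-membered ring (a 1,4-elimination across the ring).

The reactant is `C[Si](C)(C)C1=CCCC1`, and with its labels `C[Si](C)(C)[C:3]1=[CH:7][CH2:5]C[CH2:8]1`. Its ring is built from five carbon atoms: C3, C7, C5, an unlabelled methylene carbon, and C8, which is bonded back to C3. The ring holds one double bond, between C3 and C7. C3 bears the trimethylsilyl group, attached through silicon, and carries no hydrogen atom. C7 bears one hydrogen atom. C5 is a methylene carbon bonded to C7, and it carries H5 and one further hydrogen atom. C8 is a methylene carbon bonded to C3, and it carries H8 and one further hydrogen atom. The unlabelled methylene carbon stands between C5 and C8, and none of its bonds is among those that change. Read the other way round the ring, C5, C7, C3 and C8 form a chain of four carbon atoms, with H5 and H8 on its two ends. The molecule is neutral, and silicon is the one atom in it besides carbon and hydrogen.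

The ring of the product, `C[Si](C)(C)[C:3]1=[CH:8]C[CH:5]=[CH:7]1`, is new in its two double bonds. C5-C7 rises to a double bond, C3-C8 rises to a double bond, and C7-C3 drops to a single bond. C5 and C8 now bear one hydrogen atom each, and the trimethylsilyl group stays on C3. The second product, `[H][H]`, consists of H5 and H8 alone, joined by the new bond.

In this class one molecule passes through the saddle point; level, geometries and harmonic frequencies: B3LYP-D3(BJ)/def2-SVP; an ideal gas, 298.15 K, 1 atm; barriers count from the reactant at its lowest located minimum. The Gibbs free energy of activation is the electronic barrier plus the changes in zero-point energy and thermal enthalpy, plus the entropy term, which is minus the temperature times the change in entropy. 60.5 kcal/mol in electronic energy, 55.6 kcal/mol in free energy: a correction of -4.9 kcal/mol. In the 159 reactions counted for this class the median correction is -4.1 kcal/mol, four in five from -4.8 kcal/mol to -3.7 kcal/mol; here it lies under that range. Among these reactions a correction of -4.1 kcal/mol brought the electronic barrier to the one in free energy, within a margin of 0.7 kcal/mol, in at least four cases in five. 60.5 kcal/mol less 4.1 kcal/mol leaves 56.4 kcal/mol; computed: 55.6 kcal/mol; the gap, 0.8 kcal/mol, lies outside the margin.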